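Which groups stand on the reacting atoms of this step? The reaction as drawn is `CC(C)(C)[C:1](/[CH:6]=[CH:9]\[CH:4]=[CH2:3])=[C:8]=O>>CC(C)(C)[C:1]1=[CH:6][CH:9]=[CH:4][CH2:3][C:8]1=O`. Of the six reacting carbons, C1 carries a tert-butyl group and C8 carries the ketene oxygen. C6, C9 and C4 each hold one hydrogen, and C3 is a methylene end with two hydrogens.

How are these atoms linked in the reactant, `[CH2:3]=[CH:4]/[CH:9]=[CH:6]\[C:1](=[C:8]=O)C(C)(C)C`? C8 is double-bonded to C1 on one side and to the oxygen on the other. From C1 a chain of four carbons runs through C6, C9 and C4 to C3, with double bonds at C6-C9 and C4-C3. The C6-C9 double bond is drawn cis, with C1 and C4 on the same side of it. The tert-butyl group therefore stands on a ketene carbon, and its neighbours in the reacting line are C8 and C6.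

What does the product look like? In `CC(C)(C)[C:1]1=[CH:6][CH:9]=[CH:4][CH2:3][C:8]1=O` the same six carbons make a six-membered ring, in the order C1, C6, C9, C4, C3, C8. The ketone carbon is C8, the methylene carbon is C3, and C1 still bears the tert-butyl group.

The step drawn here, read from left to right, is a six-electron ring closure of a dienylketene to a cyclohexa-2,4-dienone.

Which bond forms? There is one new bond, C8-C3. It joins the ketene carbon that bears the oxygen to the methylene end of the chain, so the open line of six carbons becomes a ring. No bond breaks.

Which bonds change their order as drawn? There are five of them, along the ring atoms. C8-C1 drops to a single bond. C1-C6 rises to a double bond. C6-C9 drops to a single bond. C9-C4 rises to a double bond. C4-C3 drops to a single bond. The carbon-oxygen double bond at C8 is drawn the same on both sides of the arrow.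

What stands beside the new bond in the product? On one side, C8 holds the ketone oxygen and is joined to C1, which bears the tert-butyl group. On the other, C3 holds two hydrogens and is joined to C4, which holds one hydrogen.

A bond's progress is the share made of its change in Wiberg bond order from end to end of the path; the energies, electronic, in the gas phase, at B3LYP-D3(BJ)/def2-SVP, count from the minimum at the reactant end of the path. The step has a barrier of 8.0 kcal/mol and a reaction energy of -31.9 kcal/mol. The saddle point has C8-C3 at 2.22 Å (bond order 0.29).

There the forming bond has come 28% of its way; in its class, 94 steps computed alike, the median is 28% and eight of ten lie between 25% and 29%: this step lies at that median. Cut in two at their median reaction energy, -28.2 kcal/mol, these steps stand so: the more downhill half has its saddle points at a median of 27%, the other half at 28%: within a point of each other: in this class the two halves do not part; this step is of the more downhill half. Its class beside two others computed alike, in the order of their median reaction energies; each gives that median and the median of how far the bonds have come at the saddle points: a 1,3-dipolar cycloaddition of a nitrile sulfide to an alkene, 410 steps: -33.6 kcal/mol, 27%; this step's class, 94 steps: -28.2 kcal/mol, 28%; a [2+2] cycloreversion of a beta-lactone to a ketene and a carbonyl compound, 143 steps: +25.4 kcal/mol, 62%. In this step's class the bonds have come within 3 points of the class's median in eight of ten or more of the steps: so much to allow for on a next step of the class. At the more reliable ωB97M-V/def2-TZVP the median reaction energy for the 1,3-dipolar cycloaddition of a nitrile sulfide to an alkene would be about -44 kcal/mol in place of -33.6 kcal/mol.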